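In `CO[C:9](=[S:7])[O:1][c:6]1ccc(-c2ccc(C#N)cc2)cc1>>CO[C:9]([S:7][c:6]1ccc(-c2ccc(C#N)cc2)cc1)=[O:1]`, a methoxy group sits on the thiocarbonyl carbon C9, and the aromatic carbon C6 sits on the oxygen O1. As drawn, from left to right, this step is a 1,3 shift of an aryl group from oxygen to sulfur in O-aryl thiono compounds. The reactant `CO[C:9](=[S:7])[O:1][c:6]1ccc(-c2ccc(C#N)cc2)cc1` is built around C9, which carries three heteroatoms: the oxygen of the methoxy group, S7 through a double bond and O1 through a single bond. S7 is a terminal atom, bonded to C9 alone. O1 is the bridge to the aryl part and is joined to C6 of a benzene ring. C6 bears no hydrogen, and each of the two ring carbons next to it bears one. The ring carbon para to C6 carries a second benzene ring, and that second ring has a cyano group para to the bond between the rings. The atoms from C6 to S7 run in a chain through O1 and C9. Across this chain, C6-S7 forms and C6-O1 breaks. O1-C9 rises to a double bond, and C9-S7 drops to a single bond. In the product `CO[C:9](=[O:1])[S:7][c:6]1ccc(-c2ccc(C#N)cc2)cc1`, the aryl carbon C6 now bears S7, which links it to C9, and C9 now bears O1 as a carbonyl oxygen. Counted from the reactant at its lowest located minimum: electronic energies, gas phase, geometries from B3LYP-D3(BJ)/def2-SVP throughout. This step's barrier reads 43.0 kcal/mol at B3LYP-D3(BJ)/def2-SVP and 44.6 kcal/mol at ωB97M-V/def2-TZVP, a move by +1.6 kcal/mol. Among the 253 steps of its class computed alike the median move is +1.6 kcal/mol; between +1.0 kcal/mol and +2.2 kcal/mol lie eight of ten: this step lies inside that span. The ωB97M-V/def2-TZVP barrier of a next step computed alike is estimated from its B3LYP-D3(BJ)/def2-SVP barrier by adding the class's median, and 0.6 kcal/mol is the allowance: eight of ten or more of the steps counted came within the allowance. Taken as it is, this step's barrier at B3LYP-D3(BJ)/def2-SVP misses the one at ωB97M-V/def2-TZVP by 1.6 kcal/mol; counting the median in, the sum is 44.6 kcal/mol, the distance 0.0 kcal/mol: within the allowance. This step belongs to the 253 steps counted.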